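Exam question: trace `C[N+:9](=[CH2:5])[N-:1]C(=O)C(F)(F)F.CCC[CH:3]=[CH2:8]>>CCC[C@H:3]1[N:1](C(=O)C(F)(F)F)[N:9](C)[CH2:5][CH2:8]1` from the reactant end of the path to the product end, and state which bonds change, where the transition state lies and in what order the new bonds appear.

Answer: the reactant end holds the two partners as drawn, `C[N+:9](=[CH2:5])[N-:1]C(=O)C(F)(F)F` and `CCC[CH:3]=[CH2:8]`, with every bond still in place. The step drawn here, read from left to right, is a 1,3-dipolar cycloaddition of an azomethine imine to an alkene. In the azomethine imine, N9 carries a methyl group and a formal positive charge and is double-bonded to the methylene carbon C5. N9 is also single-bonded to N1, which carries the formal negative charge and the trifluoroacetyl group. In the alkene, C3 bears a propyl group and is double-bonded to the terminal methylene carbon C8. Two bonds form: C5-C8 links the two methylene carbons, and N1-C3 links the negatively charged nitrogen to the propyl-bearing carbon. C5-N9 drops to a single bond, and C8-C3 drops to a single bond. The neutral product holds a five-membered ring with two neighbouring nitrogens, a methyl group on one of them, the trifluoroacetyl group on the other, and a propyl group on a ring carbon.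

With the drawn changes named, the path itself comes next. Here the level is B3LYP-D3(BJ)/def2-SVP in the gas phase, energies are told in electronic energy and a barrier is measured from the complex of the two partners, save where something else is named. The bond orders are of Wiberg's kind, in the IAO basis and the charges are IAO charges.

The atoms to look at are C5 and C8, the ends of one new bond, and N1 and C3, the ends of the other. 3% into the stretch of the path in which the bonds change, the electronic energy at B3LYP-D3(BJ)/def2-SVP in the gas phase stands at 2.4 kcal/mol above the complex of the two partners; C5-C8 is 2.68 Å long (bond order 0.09), N1-C3 is 2.65 Å long (0.06).

Where does the transition state lie? The transition state is reached at 36% of the stretch of the path in which the bonds change. Is that position early or late? Early or late is judged here by the bond orders: on average the two forming bonds have come 31% of their way at the transition state (early under 40%, late over 60%), which makes it early; the place on the way, in per cent of the stretch, is a second measure. How high is the barrier there? The calculation finds a barrier that comes to 7.1 kcal/mol above the complex of the two partners, in electronic energy at B3LYP-D3(BJ)/def2-SVP in the gas phase. Beside it stands a barrier that comes to 11.4 kcal/mol above the complex of the two partners, in electronic energy at ωB97M-V/def2-TZVP//B3LYP-D3(BJ)/def2-SVP in the gas phase.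

Now the two new bonds, C5-C8 and N1-C3. Which of them has come further at the transition state? At the transition state, N1-C3 is less advanced than C5-C8. Do the two change together or one after the other? Along the path C5-C8 changes before N1-C3. At which places on the path does each reach its midpoint? C5-C8 is half changed at 41% of the stretch of the path in which the bonds change, and N1-C3 is half changed at 62% of that stretch. The path runs in one stage.

The same two bonds, C5-C8 and N1-C3, come into view once more. 49% into the stretch of the path in which the bonds change, the electronic energy at B3LYP-D3(BJ)/def2-SVP in the gas phase stands at 3.9 kcal/mol above the complex of the two partners; C5-C8 is 1.86 Å long (bond order 0.68), N1-C3 is 2.32 Å long (0.35). From the point at 49% of that stretch the energy has 40.1 kcal/mol yet to fall to the minimum at the product end of the path. The step has a -36.2 kcal/mol reaction energy between the minima at the two ends of the path, in electronic energy at B3LYP-D3(BJ)/def2-SVP in the gas phase.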